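What are the two ways in which this azide can add across this alkene, and how far apart do their barriers lie? The azide is `COC(=O)[N:4]=[N+:9]=[N-:7]`. Its substituted nitrogen N4 carries the ester group, N9 stands in the middle of the chain with no substituent, and the terminal nitrogen N7 is bare as well. The alkene is `COC(=O)O[CH:6]=[C:5](C)C`. Its carbon C6 bears a hydrogen and the oxygen of the carbonate group, while its carbon C5 bears two methyl groups and no hydrogen. Two bonds form in either orientation.

The methyl-bearing carbon at substituted nitrogen path joins N4 to C5 and N7 to C6, giving `COC(=O)O[C@@H:6]1[N:7]=[N:9][N:4](C(=O)OC)[C:5]1(C)C`. The methyl-bearing carbon at terminal nitrogen path joins N4 to C6 and N7 to C5, giving `COC(=O)O[C@@H:6]1[N:4](C(=O)OC)[N:9]=[N:7][C:5]1(C)C`. Each product holds a ring of five atoms, with N9 between N4 and N7. In both orientations C5-C6 drops to a single bond, and N4-N9 drops to a single bond too. The two paths share their starting structures and differ in which carbon meets which nitrogen.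

The forecaster reasoned that electrons would flow from the alkene into the azide. It expected the oxygen on C6 to push density onto C5, and it expected the methyl groups to add a weak push of their own. The forecaster thought that the ester group on N4 would drain density from that end, and that the empty orbital of the azide would sit largely on N7. A match of C5 with N7 and of C6 with N4 should come from these two lobes. The forecaster judged that a bond between C5 with its two methyl groups and N4 with its ester group would be the worse arrangement. The forecaster expected that the methyl-bearing carbon at terminal nitrogen path would have the lower barrier. What follows is electronic energy at ωB97M-V/def2-TZVP on geometries from B3LYP-D3(BJ)/def2-SVP in the gas phase, with each barrier counted from the separated molecules, wherever nothing else is named. The blind forecast that the methyl-bearing carbon at terminal nitrogen path would have the lower barrier does not hold: the barrier in electronic energy above the separated molecules at ωB97M-V/def2-TZVP//B3LYP-D3(BJ)/def2-SVP in the gas phase on the methyl-bearing carbon at substituted nitrogen path, 22.1 kcal/mol, and that on the methyl-bearing carbon at terminal nitrogen path, 21.4 kcal/mol, are about the same.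

The next matter is the geometry of each saddle point. At the transition state of each path the reacting atoms form a ring of five atoms. By bond order is meant the Wiberg bond order in the IAO basis, at B3LYP-D3(BJ)/def2-SVP. Take the methyl-bearing carbon at substituted nitrogen path, where N4 meets C5 and N7 meets C6. In the computed structure, N4-C5 at the transition state of the methyl-bearing carbon at substituted nitrogen path, 2.21 Å, is longer than N7-C6, 2.14 Å. How far has each new bond come in bond order? N4-C5 stands at 28% of its change in bond order at the transition state of the methyl-bearing carbon at substituted nitrogen path, and N7-C6 stands at 37% of its change in bond order.

The methyl-bearing carbon at terminal nitrogen path pairs the same nitrogens with the opposite carbons. In its optimised structure, N4-C6 at the transition state of the methyl-bearing carbon at terminal nitrogen path, 2.22 Å, is longer than N7-C5, 2.11 Å. The same question on bond order has this reply: N4-C6 stands at 28% of its change in bond order at the transition state of the methyl-bearing carbon at terminal nitrogen path, and N7-C5 stands at 38% of its change in bond order. As for the place of these saddle points on the path, the transition state is early in both paths.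

Now the gap between the two barriers. The barrier in electronic energy above the separated molecules at ωB97M-V/def2-TZVP//B3LYP-D3(BJ)/def2-SVP in the gas phase of the methyl-bearing carbon at terminal nitrogen path and that of the methyl-bearing carbon at substituted nitrogen path lie 0.7 kcal/mol apart, which counts as about the same. On the question of the two paths, the methyl-bearing carbon at terminal nitrogen path and the methyl-bearing carbon at substituted nitrogen path lie too close to name a winner. For the two products, the reaction energy in electronic energy between the separate, relaxed molecules of the two sides at ωB97M-V/def2-TZVP//B3LYP-D3(BJ)/def2-SVP in the gas phase on the methyl-bearing carbon at terminal nitrogen path, -35.5 kcal/mol, is lower than that on the methyl-bearing carbon at substituted nitrogen path, -32.0 kcal/mol. Finally, the barrier in electronic energy above the separated molecules at B3LYP-D3(BJ)/def2-SVP in the gas phase on the methyl-bearing carbon at substituted nitrogen path, 14.4 kcal/mol, and that on the methyl-bearing carbon at terminal nitrogen path, 13.5 kcal/mol, are about the same.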